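`C[C:9](C)(/[CH:6]=[CH:8]/c1cccc(Cl)c1)[S:3][C:5]#[N:7]`

The ring of six atoms in which the bonds change at the saddle point, S3, C5, N7, C8, C6 and C9, can be traced through the labelled reaction `C[C:9](C)(/[CH:6]=[CH:8]/c1cccc(Cl)c1)[S:3][C:5]#[N:7]>>C[C:9](C)=[CH:6][C@H:8](c1cccc(Cl)c1)[N:7]=[C:5]=[S:3]`.

The step drawn here, read from left to right, is a [3,3]-sigmatropic rearrangement of an allylic cyanate or thiocyanate to an isocyanate or isothiocyanate.

In the reactant, S3 bridges C5 and C9. C9 carries two methyl groups and is joined to C6, C6-C8 is drawn as a double bond, and C8 bears the chlorophenyl group. N7 is the end atom of the thiocyanate unit and is bound to C5 alone. Reading across the arrow, one bond forms, N7-C8, and one breaks, S3-C9. C6-C8 drops to a single bond, while C9-C6 rises to a double bond. C5-S3 also rises to a double bond. N7-C5, drawn triple on the left, is drawn double on the right. In the product the two methyl groups remain on C9, now an alkene carbon, and C8 is a stereocentre bearing N7, C6, hydrogen and the chlorophenyl group.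

The saddle point and the minima on both sides were optimised at B3LYP-D3(BJ)/def2-SVP, and every other level in this discussion is a single point on those geometries. The level is B3LYP-D3(BJ)/def2-SVP in the gas phase, the energies are given in electronic energy and a barrier is counted from the reactant at its lowest located minimum, unless something else is named. The discussion concerns this one saddle point, and it passes no judgement among the levels. How high does the saddle point lie above the reactant? How far does that figure differ from one level to the next? And where does the product lie relative to the reactant?

The shifts come first, beginning with a change of basis set alone: in electronic energy in the gas phase, the change from B3LYP-D3(BJ)/def2-SVP to B3LYP-D3(BJ)/def2-TZVP//B3LYP-D3(BJ)/def2-SVP moves the barrier, counted from the reactant at its lowest located minimum, by 0.1 kcal/mol: the two values count as about the same. With functional and basis set both changed, in electronic energy in the gas phase, the change from B3LYP-D3(BJ)/def2-SVP to M06-2X/6-311+G(d,p)//B3LYP-D3(BJ)/def2-SVP raises the barrier, counted from the reactant at its lowest located minimum, by 8.1 kcal/mol. For the same functional on its other basis set, in electronic energy in the gas phase, the change from B3LYP-D3(BJ)/def2-SVP to M06-2X/def2-TZVP//B3LYP-D3(BJ)/def2-SVP raises the barrier, counted from the reactant at its lowest located minimum, by 8.6 kcal/mol. The remaining level brings a further functional, and in electronic energy in the gas phase, the change from B3LYP-D3(BJ)/def2-SVP to ωB97M-V/def2-TZVP//B3LYP-D3(BJ)/def2-SVP raises the barrier, counted from the reactant at its lowest located minimum, by 9.1 kcal/mol.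

Now the barriers themselves, taken in the same order. With the saddle point and the minima on both sides kept as optimised at B3LYP-D3(BJ)/def2-SVP, the barrier in electronic energy above the reactant at its lowest located minimum in the gas phase comes to 14.2 kcal/mol at B3LYP-D3(BJ)/def2-SVP, 14.3 kcal/mol at B3LYP-D3(BJ)/def2-TZVP, 22.3 kcal/mol at M06-2X/6-311+G(d,p), 22.8 kcal/mol at M06-2X/def2-TZVP and 23.3 kcal/mol at ωB97M-V/def2-TZVP.

The two minima remain to be compared. For the geometry's own level the calculation gives a -7.7 kcal/mol reaction energy in electronic energy between the reactant and the product, each at its lowest located minimum at B3LYP-D3(BJ)/def2-SVP in the gas phase. Beside it stands a -3.8 kcal/mol reaction energy in electronic energy between the reactant and the product, each at its lowest located minimum at B3LYP-D3(BJ)/def2-TZVP//B3LYP-D3(BJ)/def2-SVP in the gas phase. The next pair consists of a -2.7 kcal/mol reaction energy in electronic energy between the reactant and the product, each at its lowest located minimum at M06-2X/6-311+G(d,p)//B3LYP-D3(BJ)/def2-SVP in the gas phase and a -2.3 kcal/mol reaction energy in electronic energy between the reactant and the product, each at its lowest located minimum at M06-2X/def2-TZVP//B3LYP-D3(BJ)/def2-SVP in the gas phase. The series closes with a -1.7 kcal/mol reaction energy in electronic energy between the reactant and the product, each at its lowest located minimum at ωB97M-V/def2-TZVP//B3LYP-D3(BJ)/def2-SVP in the gas phase.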